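Which bonds change when this diazo compound meets this thiocarbonyl compound, and what barrier does the step carry?

Begin with the drawing, `COC(=O)[C:5](C#N)=[N+:2]=[N-:4].C1CC[C:9](=[S:8])C1>>COC(=O)[C@:5]1(C#N)[N:2]=[N:4][C:9]2(CCCC2)[S:8]1`, and with what sits on the reacting atoms. On the left, C5 of the diazo compound bears a methyl ester group and a cyano group, and a double bond joins it to N2. N2 carries a formal plus charge and is doubly bonded to the terminal atom N4, which carries a formal minus charge. The partner is a cyclopentane ring made of C9 and four methylene groups, and S8 is bound to C9 by a double bond. As drawn, from left to right, this step is a 1,3-dipolar cycloaddition of a diazo compound to a thiocarbonyl group.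

Two bonds form: C5-S8 joins the diazo carbon to sulfur, and N4-C9 joins the terminal nitrogen to the thiocarbonyl carbon. C5-N2 drops to a single bond, and S8-C9 drops to a single bond. What is new in the product is a five-membered ring of C5, N2, N4, C9 and S8, and the formal charges of the diazo unit are gone. C5 now bears S8 and N2 beside its ester and cyano groups, and it is drawn as a stereocentre. C9 now bears S8 and N4, and it is the spiro atom shared with the carbocycle.

Counted from the separated molecules: electronic energies, gas phase, geometries from B3LYP-D3(BJ)/def2-SVP throughout. The barrier of this step: 19.1 kcal/mol at B3LYP/def2-SVP; 9.7 kcal/mol at B3LYP-D3(BJ)/def2-SVP; the move, -9.4 kcal/mol. In its class, 41 steps computed alike, the same change comes to -8.4 kcal/mol in the median and to between -9.2 kcal/mol and -6.5 kcal/mol in eight of ten: this step lies under the lower end of that span. For a next step of this class computed alike, add the class's median to its barrier at B3LYP/def2-SVP and allow 1.9 kcal/mol either way for the barrier at B3LYP-D3(BJ)/def2-SVP: of the steps counted, eight of ten or more bear that out. With nothing added this step's barriers at B3LYP/def2-SVP and at B3LYP-D3(BJ)/def2-SVP lie 9.4 kcal/mol apart; once the median is added the distance is 1.0 kcal/mol (the sum: 10.7 kcal/mol): within the allowance; that allowance is the span's longer side from the median: a step can lie beyond the end nearer the median and within the allowance. The 41 steps counted include this step.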